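A: The forecaster saw the structures, the bonds that change, the level and the medium, and it saw no number of the calculation. The step as drawn is `C/[N:3]=[CH:7]/[CH:4]=[C:2](/C=O)[CH3:1]>>C[NH:3]/[CH:7]=[CH:4]\[C:2](C=O)=[CH2:1]`.

B: What class of step is that?

A: The step drawn here, read from left to right, is a [1,5] sigmatropic shift of hydrogen from a methyl group, cis to the imine carbon and facing the lone pair of nitrogen, to the nitrogen of a 1-azadiene, giving a dienamine.

B: Walk me along the chain before we talk about cost.

A: H1 sits on the methyl carbon C1. C1 is bonded to C2, which carries the aldehyde group. C2 is double-bonded to C4, C4 is bonded to C7, and C7 is double-bonded to N3, which carries a methyl group of its own. H1-C1 breaks and H1-N3 forms. C1-C2 and C4-C7 rise to double bonds, while C2-C4 and C7-N3 drop to single bonds. The product has a methylene end at C1, the aldehyde group still on C2, and the former H1 on N3.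

B: What did the forecaster make of the cost of all that?

A: The forecaster reasoned that the carbon-hydrogen bond at a methyl group would be strong and costly to stretch. The forecaster expected the nitrogen to lower the barrier relative to an all-carbon analogue, since nitrogen should be the more basic and electronegative acceptor.

B: Does the aldehyde group enter that estimate?

A: The forecaster reasoned that the aldehyde group on C2 should polarize the system further in the right direction, which is probably mistaken, since the aldehyde and the imine pull on the C2-C4 double bond in opposite directions.

B: And the geometry at the top of the climb?

A: The forecaster reasoned that the cyclic geometry would force H1 to sit between C1 and N3 with both partial bonds stretched. The forecaster expected H1-N3 to be the shorter of the two, since nitrogen-hydrogen bonds should be intrinsically shorter than carbon-hydrogen bonds. The forecaster reasoned that the bond orders on the two sides would be close to each other. The forecaster concluded that the transition state would sit midway.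

B: Then let us go through the calculation. How high is the climb?

A: Unless something else is named, barriers are counted from the minimum at the reactant end of the path and given in electronic energy, in the gas phase, at PBE0-D3(BJ)/def2-SVP//B3LYP-D3(BJ)/def2-SVP. The calculation gives a barrier of 25.6 kcal/mol at PBE0-D3(BJ)/def2-SVP//B3LYP-D3(BJ)/def2-SVP in the gas phase, in electronic energy, above the minimum at the reactant end of the path. The blind forecast of 31.0 kcal/mol for the barrier in electronic energy above the minimum at the reactant end of the path at PBE0-D3(BJ)/def2-SVP//B3LYP-D3(BJ)/def2-SVP in the gas phase was 5.4 kcal/mol too high.

B: And the balance of the whole step?

A: That step comes with a reaction energy of 4.6 kcal/mol at PBE0-D3(BJ)/def2-SVP//B3LYP-D3(BJ)/def2-SVP in the gas phase, in electronic energy, between the minima at the two ends of the path.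

B: Is there a stop on the way?

A: The path runs in one stage, and its saddle point has a single imaginary frequency of 1805i cm-1.

B: Take the departing side of H1.

A: On that side the calculation has H1-C1 measuring 1.10 Å at the reactant end of the path and H1-C1 measuring 1.41 Å at the transition state. The forecast of 1.42 Å for H1-C1 was 0.01 Å too long, which counts as a hit.

B: Now the arriving side.

A: The optimised structures have H1-N3 measuring 1.02 Å at the product end of the path and H1-N3 measuring 1.31 Å at the transition state. The forecast of 1.32 Å for H1-N3 was 0.01 Å too long, which counts as a hit.

B: What does the chain between them look like at the saddle point?

A: The bond orders are of Wiberg's kind, in the IAO basis and the charges are IAO charges, at B3LYP-D3(BJ)/def2-SVP. Along the chain the saddle point has C1-C2 with a bond order of 1.31 at the transition state and C4-C7 with a bond order of 1.33. Beside them stand C2-C4 with a bond order of 1.42 and C7-N3 with a bond order of 1.54.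

B: What about the charges on the three atoms that take part in the transfer?

A: The migrating atom shows H1 with a charge of 0.16 e at the reactant end of the path and H1 with a charge of 0.21 e at the transition state. The carbon partner shows C1 with a charge of -0.40 e at the reactant end of the path and C1 with a charge of -0.44 e at the transition state. The nitrogen partner shows N3 with a charge of -0.25 e at the reactant end of the path and N3 with a charge of -0.24 e at the transition state.

B: How far have the two bonds to H1 come?

A: The saddle point has H1-C1 with a bond order of 0.43 and H1-N3 with a bond order of 0.46. H1-C1 stands at 55% of its change in bond order, and H1-N3 stands at 51% of its change in bond order. On average the two forming and breaking bonds stand at 53% of their change in bond order. The two bonds also come with a synchronicity of 0.97 at the transition state. H1-C1 and H1-N3 are about equally far along at the transition state.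

B: Where does that leave the transition state?

A: The blind forecast that the transition state would be central holds: the transition state is central.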